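`O=[C:2]=[C:8](F)F.CC[C:5]#[C:3]C1CCC1`

Both reactions share one partner, `O=[C:2]=[C:8](F)F`, and in both the alkyne carries an ethyl group on C5. The same two bonds are drawn in each: C8-C3 forms and C2-C5 forms. Each product is a four-membered ring ketone with two fluorines on the ring, as the cyclobutyl case shows: `O=[C:2]=[C:8](F)F.CC[C:5]#[C:3]C1CCC1>>CC[C:5]1=[C:3](C2CCC2)[C:8](F)(F)[C:2]1=O`.

The one change lies in the group on C3. In `CC[C:5]#[C:3]C1CCC1` that group is a cyclobutyl ring, joined through carbon; in `CC[C:5]#[C:3]OC(C)=O` it is an acetoxy group, joined through oxygen. The change therefore sits directly on an atom that gains a bond. What happens to the barrier when the group is exchanged? Which of the two new bonds responds at the transition state, the one made at C3 or the one made at C5? And what happens to the charges on the two alkyne carbons?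

For the energies, what follows is electronic energy at ωB97M-V/def2-TZVP on geometries from B3LYP-D3(BJ)/def2-SVP in the gas phase, with each barrier counted from the complex of the two partners, wherever nothing else is named. The barrier comes first: from the cyclobutyl member to the acetoxy member the barrier in electronic energy above the complex of the two partners at ωB97M-V/def2-TZVP//B3LYP-D3(BJ)/def2-SVP in the gas phase goes up by 4.1 kcal/mol, from 5.9 kcal/mol to 10.0 kcal/mol.

For the transition states, charges are IAO charges and bond orders are Wiberg bond orders in the IAO basis, at B3LYP-D3(BJ)/def2-SVP. The group stands on C3, and the bond to ask about next is C8-C3. Here, C8-C3 at the transition state of the cyclobutyl member, 2.76 Å, is shorter than that bond at the transition state of the acetoxy member, 2.86 Å. The other new bond, C2-C5, is made at the alkyne carbon that bears the ethyl group. With this bond and the two atoms of the shared partner in view, the two members are about the same in the C2-C5 distance, the charge on C8 and the charge on C2, all at the transition state.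

How do the two new bonds stand within each member? C2-C5 is further along than C8-C3 at the transition state of the cyclobutyl member. In the second structure, at the transition state of the acetoxy member, C2-C5 is further along than C8-C3. As for the place of the saddle point on the path, the transition state is early in both members.

The alkyne carbons themselves remain to be compared. At the carbon bearing the varied group, the charge on C3 at the transition state of the acetoxy member, 0.21 e, is more positive than that at the transition state of the cyclobutyl member, 0.04 e. At its partner in the alkyne, the charge on C5 at the transition state of the acetoxy member, -0.06 e, is more negative than that at the transition state of the cyclobutyl member, -0.01 e.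

Where does the step end for each member? At the four-membered ring, the reaction energy in electronic energy between the minima at the two ends of the path at ωB97M-V/def2-TZVP//B3LYP-D3(BJ)/def2-SVP in the gas phase for the cyclobutyl member, -70.8 kcal/mol, is higher than that for the acetoxy member, -80.2 kcal/mol.

Does the barrier go along with the C8-C3 distance at the transition state?

In this pair the lower barrier in electronic energy above the complex of the two partners at ωB97M-V/def2-TZVP//B3LYP-D3(BJ)/def2-SVP in the gas phase goes with the shorter C8-C3 distance at the transition state.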